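`CCC[C:4](CCC)=[N+:6](C)[BH3-:1]`

Two propyl chains sit on C4 and a methyl group on N6 in the reaction as drawn: `CCC[C:4](CCC)=[N+:6](C)[BH3-:1]>>CCC[CH:4](CCC)[N:6](C)[BH2:1]`. The step drawn here, read from left to right, is a hydride shift from boron to carbon in the Lewis adduct of a borane and an imine. The step starts from the Lewis adduct of the borane and the imine, and the B-N bond stays; the saddle point and the path are computed here for that adduct alone, in the gas phase. In the adduct, C4 and N6 are joined by a double bond, and C4 carries no hydrogen. N6 is also bonded to B1, and the formal charges stand on these two atoms, positive on N6 and negative on B1. B1 carries three hydrogens, of which the one that moves is called H1. In the step, B1-H1 breaks and H1-C4 forms, and C4-N6 drops to a single bond. In the product, C4 bears the former H1 beside the two propyl chains and N6, B1 bears two hydrogens beside N6, and no formal charge is drawn. The two chains on C4 are alike, so C4 is no stereocentre in the product. In this class one molecule passes through the saddle point; its barriers here are measured from the reactant at its lowest located minimum, at B3LYP-D3(BJ)/def2-SVP, gas phase, on that level's own geometries and harmonic frequencies. Vibrations keep half a quantum each even at absolute zero: the zero-point energy; its change on the way to the saddle point goes into the barrier. With zero-point energy the barrier of this step reads 26.8 kcal/mol, in electronic energy 28.2 kcal/mol: they differ by the correction, -1.4 kcal/mol. Over 108 counted steps of the class: a median correction of -1.4 kcal/mol, -1.7 kcal/mol to -0.9 kcal/mol for four in five; this step's correction lies inside that range. A margin of 0.5 kcal/mol around the electronic barrier less 1.4 kcal/mol took in at least four in five of these steps: keep it for a further step. Here: 28.2 kcal/mol less 1.4 kcal/mol leaves 26.8 kcal/mol, against 26.8 kcal/mol computed: 0.0 kcal/mol apart, inside the margin.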